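Begin at the reactant end of the path, before any bond has started to change, and put the reaction on the board as drawn: `O=[C:3]=[CH:8]F.CC(C(C)C)=[C:1]=[O:2]>>C/C(C(C)C)=[C:1]1\[C@H:8](F)[C:3](=O)[O:2]1`. As drawn, from left to right, this step is a [2+2] cycloaddition of two ketenes to a 4-alkylidene beta-lactone (the diketene type).

What do you have in front of you at this end? Two separate molecules, each with a central carbon that carries a double bond on either side. Take the molecule on the left, fluoroketene. Its central carbon is C3, double-bonded to an oxygen that has no label, and its end carbon is C8, which bears one fluorine and one hydrogen. Now take the molecule on the right. Its central carbon is C1, double-bonded to O2. On the other side of C1 stands an unlabelled carbon, and that carbon bears a methyl group and an isopropyl group.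

Which atoms meet? Read the labels across the arrow. In the product C8 is bonded to C1, so C8-C1 forms. O2 is bonded to C3, so C3-O2 forms. That makes two new bonds, each joining an atom of the left molecule to an atom of the right one. What becomes of the double bonds you started with? C8-C3 drops to a single bond, and C1-O2 drops to a single bond. Does any bond break outright? None does: every atom keeps the neighbours it came with and gains one more or stays as it was.

Now look at the product. It has a four-membered ring. Walk round it: C1, C8, C3, O2, and back to C1.

What does each of these atoms bear? C8 carries the fluorine and the hydrogen, and it is drawn as a stereocentre. C3 carries the unlabelled oxygen, still double-bonded and now outside the ring. C1 holds its double bond to the unlabelled carbon, which also stands outside the ring, so the methyl and isopropyl groups sit one atom away from C1. O2 carries nothing beyond its two ring bonds.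

Now go to the saddle point between the two ends. How far along the path does it lie, and where does that stand among steps of this kind?

Energies are electronic, at B3LYP-D3(BJ)/def2-SVP in the gas phase, counted from the complex of the two partners; how far a bond has come means the share made of its change in Wiberg bond order between the path's two ends. The barrier comes to 17.8 kcal/mol, the reaction energy to -37.1 kcal/mol. The saddle point has C8-C1 at 2.06 Å (bond order 0.35) and C3-O2 at 2.15 Å (bond order 0.20). At the saddle point the two forming bonds have come 27% of their way on the mean; its class, 251 steps computed alike, has a median of 33%, with eight of ten from 26% to 44%: this step lies at the lower edge of that span, within a point of its end. Halved at the median of their reaction energies, -30.8 kcal/mol, these steps show a median of 28% at the saddle points of the more downhill half and of 39% in the other half: in this class the bonds have come less far at the saddle points of the more downhill steps; this step is of the more downhill half. The 87 classes computed alike, cut in three by their median reaction energies: in the most downhill third (-107.9 kcal/mol to -31.5 kcal/mol) the classes' saddle points lie at a median of 27%, in the middle third at 39%, in the third at the uphill end (-9.5 kcal/mol to +39.7 kcal/mol) at 51%; this step's class, at -30.8 kcal/mol, is of the middle third; for related steps textbooks know this direction, the more downhill the earlier the saddle point, as the Hammond postulate. Over the steps of this step's class the bond in C8-C1's place is the further along at the saddle point in 97 of every 100, the one in C3-O2's place in 0; in 3 the two are level or no call can be made; in this step C8-C1 is the further along. On a next step of this step's class allow for 11 points to either side of the class's median: eight of ten or more of its steps lie within that; less far the more downhill that next step is.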